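Look with me at `C#[C:7][CH2:6][NH:4]C(C)=O` and read off what sits where. C6 is a methylene carbon. On one side it carries C7, the inner carbon of a terminal alkyne; on the other side it carries N4, the nitrogen of an acetamide group. H6 is one of the hydrogens on C6.

What has to happen to reach `[H]/[C-:6]=[NH+:4]/C(C)=O` and `C#[CH:7]`? C6-C7 breaks, C6-H6 breaks, and C7-H6 forms. The hydrogen passes from the methylene carbon to its alkyne neighbour, and that neighbour leaves with it as acetylene. What is left behind is drawn with a negative formal charge on C6, a positive one on N4, and a double bond between them.

Which atoms form the ring at the saddle point? C6, C7 and H6, a ring of three; N4 stands outside it.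

Now for the energies, and you need the convention at hand: energies are given in electronic energy at B3LYP-D3(BJ)/def2-SVP in the gas phase, unless something else is named, and a barrier is counted from the minimum at the reactant end of the path. The saddle point and the minima on both sides were optimised at that level, and every other level is a single point on those structures. How high is the barrier, and by how much does its value differ between levels?

Take the shifts before the values. Start with the dispersion term: at B3LYP-D3(BJ)/def2-SVP, in electronic energy, the D3(BJ) dispersion term moves the barrier, counted from the minimum at the reactant end of the path, by 0.0 kcal/mol, which counts as about the same. Next comes a change of level: going from B3LYP-D3(BJ)/def2-SVP to M06-2X/def2-TZVP//B3LYP-D3(BJ)/def2-SVP, in electronic energy in the gas phase, raises the barrier, counted from the minimum at the reactant end of the path, by 4.2 kcal/mol. And for the remaining level, going from B3LYP-D3(BJ)/def2-SVP to ωB97M-V/def2-TZVP//B3LYP-D3(BJ)/def2-SVP, in electronic energy in the gas phase, raises the barrier, counted from the minimum at the reactant end of the path, by 2.3 kcal/mol.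

Now you can take in the barriers themselves: keeping the structures of the saddle point and of the minima on both sides as B3LYP-D3(BJ)/def2-SVP gave them, the barrier in electronic energy above the minimum at the reactant end of the path in the gas phase is 89.8 kcal/mol at B3LYP-D3(BJ)/def2-SVP, 89.8 kcal/mol at B3LYP/def2-SVP, 94.0 kcal/mol at M06-2X/def2-TZVP and 92.1 kcal/mol at ωB97M-V/def2-TZVP.

What about the two ends of the path? At the geometry's own level the calculation finds a reaction energy of 73.6 kcal/mol in electronic energy between the minima at the two ends of the path at B3LYP-D3(BJ)/def2-SVP in the gas phase. Leaving out the dispersion term gives a reaction energy of 72.1 kcal/mol in electronic energy between the minima at the two ends of the path at B3LYP/def2-SVP//B3LYP-D3(BJ)/def2-SVP in the gas phase. Then you have a reaction energy of 72.5 kcal/mol in electronic energy between the minima at the two ends of the path at M06-2X/def2-TZVP//B3LYP-D3(BJ)/def2-SVP in the gas phase. The list closes with a reaction energy of 70.4 kcal/mol in electronic energy between the minima at the two ends of the path at ωB97M-V/def2-TZVP//B3LYP-D3(BJ)/def2-SVP in the gas phase.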